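`[CH:2]#[N+:7][NH-:3].C/[CH:5]=[CH:6]\C1OCCO1`

Ring to watch: five atoms, C2, N7 and N3 from one partner and C5 and C6 from the other, in `[CH:2]#[N+:7][NH-:3].C/[CH:5]=[CH:6]\C1OCCO1>>C[C@@H:5]1[CH:2]=[N:7][NH:3][C@@H:6]1C1OCCO1`. As drawn, from left to right, this step is a 1,3-dipolar cycloaddition of a nitrile imine to an alkene.

Left partner alone: `[CH:2]#[N+:7][NH-:3]`. C2 carries one hydrogen and is triple-bonded to N7; N7 carries the formal plus charge and is singly bonded to N3, which carries one hydrogen and the formal minus charge. Right partner alone: `C/[CH:5]=[CH:6]\C1OCCO1`. C5 and C6 are joined by the double bond, C5 carries a methyl group, and C6 carries a saturated five-membered ring with two oxygens in it. The drawn product `C[C@@H:5]1[CH:2]=[N:7][NH:3][C@@H:6]1C1OCCO1` has no formal charges. Its new ring runs C5, C2, N7, N3, C6 and back to C5, with the methyl group still on C5 and the oxygen ring still on C6.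

Two bonds form: C2-C5 and N3-C6. C5-C6 drops to a single bond. C2-N7 is drawn triple on the left and double on the right.

Two things to pin down in these notes: the height of the barrier and the place of the transition state on the path.

Ground rules for what comes next: unless something else is named, an energy here is an electronic energy at B3LYP-D3(BJ)/def2-SVP in the gas phase and a barrier is counted from the complex of the two partners. Also, bond orders are Wiberg bond orders in the IAO basis.

Atoms to track: C2 with C5, and N3 with C6. How far apart do these pairs stand near the start of the stretch in which the bonds change? The point at 2% of the stretch of the path in which the bonds change has an electronic energy at B3LYP-D3(BJ)/def2-SVP in the gas phase of 10.1 kcal/mol above the complex of the two partners, with 2.74 Å for C2-C5 (bond order 0.06), 2.69 Å for N3-C6 (0.05).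

How high is the top of the climb? The calculation gives a 14.2 kcal/mol barrier in electronic energy above the complex of the two partners at B3LYP-D3(BJ)/def2-SVP in the gas phase, and beside it stands a 14.8 kcal/mol barrier in electronic energy above the complex of the two partners at ωB97M-V/def2-TZVP//B3LYP-D3(BJ)/def2-SVP in the gas phase.

Where does the transition state lie? The transition state lies at 33% of the stretch of the path in which the bonds change.

Is that early or late? Early or late is judged here by the bond orders: on average the two forming bonds have come 24% of their way at the transition state (early under 40%, late over 60%), which makes it early; the place on the way, in per cent of the stretch, is a second measure. Along the path the bonds change in one stage.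

How long are C2-C5 and N3-C6 toward the close of the stretch? The point at 99% of the stretch of the path in which the bonds change has an electronic energy at B3LYP-D3(BJ)/def2-SVP in the gas phase of 42.3 kcal/mol below the complex of the two partners, with 1.57 Å for C2-C5 (bond order 0.97), 1.67 Å for N3-C6 (0.90). At 99% of that stretch the path is not yet at its end: the energy there lies 13.3 kcal/mol above the minimum at the product end of the path. The step has a reaction energy of -55.6 kcal/mol in electronic energy between the minima at the two ends of the path at B3LYP-D3(BJ)/def2-SVP in the gas phase.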